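`C[c:1]1[n:8][cH:5][c:6](O)[n:2]1N`

A methyl group sits on C1, a hydroxyl group on C6, an amino group on N2 and one hydrogen on C5 in the step `C[c:1]1[n:8][cH:5][c:6](O)[n:2]1N>>C[C:1]1=[N:8][CH:5]1/[C:6](O)=[N:2]/N`. The class of this step gathers steps that start from one molecule, drawn from two public data sets and recomputed at one level, in each of which, as here, a carbon-carbon bond forms, an aromatic carbon-nitrogen bond breaks, two aromatic carbon-nitrogen bonds become double bonds, an aromatic carbon-carbon bond becomes a single bond and an aromatic carbon-nitrogen bond becomes a single bond. The class takes in which changing bonds share an atom and leaves out all else in a structure; in size the members go up to 9 non-hydrogen atoms. The reactant and the product are neutral isomers. The reactant is built on a five-membered aromatic ring with two nitrogen atoms, N2 and N8, both bonded to C1, and with C5 and C6 bonded to each other. N8 carries no substituent. C1 and C5 are both bonded to N8 and have no bond between them in the reactant, and C6 stands between C5 and N2. The new bond C1-C5 forms across N8, and in the same step N2-C1 breaks, which opens the five-membered ring. C6-C5 drops to a single bond, C5-N8 drops to a single bond, N2-C6 rises to a double bond and C1-N8 rises to a double bond. The product holds a new three-membered ring of C1, C5 and N8. In that ring C1 bears the methyl group and C5 bears its hydrogen and a chain through C6, and outside the ring C6 bears the hydroxyl group and N2 bears the amino group at the end of the chain. The two barriers told here count from the minimum at the reactant end of the path; in this class one molecule passes through the saddle point; all at B3LYP-D3(BJ)/def2-SVP, geometries and harmonic frequencies too, as an ideal gas at 298.15 K and 1 atm. A Gibbs free energy of activation adds to the electronic barrier the changes in zero-point energy, thermal enthalpy and, times minus the temperature, entropy. In free energy the barrier of this step reads 83.7 kcal/mol, in electronic energy 88.0 kcal/mol: they differ by the correction, -4.3 kcal/mol. By itself the entropy term is -1.3 kcal/mol: on one molecule's way to the saddle point, translation and nearly all rotation stay as they were. In the 51 steps counted for this class the median correction is -4.2 kcal/mol, four in five from -5.1 kcal/mol to -3.2 kcal/mol; this step's correction lies inside that range. A margin of 1.0 kcal/mol around the electronic barrier less 4.2 kcal/mol took in at least four in five of these steps: keep it for a further step. Applied here the rule yields 83.8 kcal/mol, the calculation 83.7 kcal/mol; that leaves 0.1 kcal/mol, which is inside the margin.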